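Let us start from what you can read off the drawing, the groups at the reacting atoms: `Fc1ccccc1-[c:3]1[n:2][n:5][n:6](-c2ccccc2)[n:4]1>>Fc1ccccc1[C:3]#[N+:4][N-:6]c1ccccc1.[N:2]#[N:5]`. As drawn, from left to right, this step is a loss of dinitrogen from a 2,5-disubstituted tetrazole to a nitrile imine. What sits on the ring of the reactant, `Fc1ccccc1-[c:3]1[n:2][n:5][n:6](-c2ccccc2)[n:4]1`? C3 carries a phenyl ring with a fluorine on the carbon next to the one bonded to C3. N6 carries a plain phenyl ring. The other three ring atoms, N2, N5 and N4, carry no substituent.

The ring of the reactant has five atoms, one carbon and four nitrogens. How are they linked? Walk round it: C3 is bonded to N2, N2 to N5, N5 to N6, N6 to N4, and N4 back to C3. You find N6, with its phenyl ring, between N5 and N4, and C3, with its fluorinated ring, between N2 and N4.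

Which bonds break? Two of them: C3-N2 and N6-N5. Cut those two and the ring opens into two fragments. One fragment is the pair N2 and N5, which leaves as dinitrogen, `N#N`, drawn with a triple bond between them. The other is the open chain `Fc1ccccc1[C:3]#[N+:4][N-:6]c1ccccc1`. What is new in it? C3 now bears a triple bond to N4, N4 carries a formal positive charge, and N6 carries a formal negative charge. Every atom pair bonded in the products is already bonded in the reactant.

Barriers from the reactant at its lowest located minimum, in electronic energy, in the gas phase, on geometries optimised at B3LYP-D3(BJ)/def2-SVP. 37.7 kcal/mol at B3LYP/def2-SVP, 37.7 kcal/mol at B3LYP-D3(BJ)/def2-SVP: this step's barrier moves by 0.0 kcal/mol between the two. That move has a median of 0.0 kcal/mol in its class (125 steps computed alike) and runs from -0.5 kcal/mol to +0.2 kcal/mol in eight of ten: this step lies inside that span. A small median move, 0.0 kcal/mol: on a next step of this class computed alike allow for 0.5 kcal/mol around the barrier at B3LYP/def2-SVP with the median added: so near the sum came to the barrier at B3LYP-D3(BJ)/def2-SVP in eight of ten or more of these steps. Tried on this step: 37.7 kcal/mol expected, 37.7 kcal/mol found at B3LYP-D3(BJ)/def2-SVP: off by 0.0 kcal/mol, inside the allowance.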